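`C1COC([C:2]#[N+:7][S-:6])O1.CC(C)(C)[C:8]#[CH:3]`

On the carbon atom C2 of `C1COC([C:2]#[N+:7][S-:6])O1` sits a dioxolane ring, attached through the ring carbon that stands between its two oxygen atoms and carries one hydrogen. That group is a saturated ring of five atoms, three carbons and two oxygens. C2 is triply bonded to N7, which bears a formal positive charge, and N7 is singly bonded to S6, which bears a formal negative charge. Neither N7 nor S6 carries any other group. The partner, `CC(C)(C)[C:8]#[CH:3]`, is tert-butylacetylene: C8 carries the tert-butyl group, a quaternary carbon with three methyl groups, and C3, at the other end of the triple bond, carries a single hydrogen.

In the reaction, C2-C8 forms, joining the carbon with the dioxolane ring to the carbon with the tert-butyl group, and S6-C3 forms, joining the sulfur to the carbon with the hydrogen. C2-N7 and C8-C3, drawn as triple bonds in the reactants, stand as ring bonds in the product, `CC(C)(C)[c:8]1[c:2](C2OCCO2)[n:7][s:6][cH:3]1`. The bond between nitrogen and sulfur stays in place, and every atom of both reactants ends up in the product.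

That product is an isothiazole, a five-membered ring of three carbons, one nitrogen and one sulfur, drawn with no formal charge. Going round it, the atoms run C2, N7, S6, C3, C8 and back to C2. The dioxolane ring stays intact on C2 and the tert-butyl group stays on C8, so these two groups stand on neighbouring ring atoms. The hydrogen stays on C3, which lies between S6 and C8.

59 reactions that we have computed ourselves make up a card of this reaction's class: each, as drawn, a 1,3-dipolar cycloaddition of a nitrile sulfide to an alkyne, each with a path that joins its two ends; all of them are computed here along the path that bonds the substituted carbon of the alkyne to the carbon end of the dipole, and vary in the group on the nitrile sulfide's carbon and in the group on the triple bond. Energies are electronic energies at ωB97M-V/def2-TZVP//B3LYP-D3(BJ)/def2-SVP in the gas phase; a barrier counts from the separated molecules. Eight of ten barriers of the card lie between 5.0 kcal/mol and 13.3 kcal/mol; the median is 6.8 kcal/mol. With each member left out in turn, the median of the others misses its barrier by 3.2 kcal/mol on the mean and comes within two kcal/mol for 37% of them. The card's estimate for this reaction, made without it, comes to 6.8 kcal/mol. Calculated, the barrier is 13.4 kcal/mol. Against the card's middle eight tenths this barrier lies at the span's upper edge. At 6.6 kcal/mol too low, the estimate's miss is larger than the card's mean error of 3.2 kcal/mol. At the saddle point, C2-C8 measures 2.31 Å to 2.45 Å in eight of ten of the card's reactions, 2.40 Å by the card's estimate and 2.40 Å in the calculation; S6-C3 measures 2.55 Å to 2.75 Å in eight of ten of the card's reactions, 2.65 Å by the card's estimate and 2.67 Å in the calculation. The saddle point is early, judged by how far the bond changes have come.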